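`C[C:9](C)=[S+:2][O-:3].C[C:4]#[C:8]c1ccc(F)cc1`

Question: taking the two molecules as drawn, which atoms of the sulfine and the alkyne become joined, and what stands at each of them?

Two methyl groups sit on C9 of the sulfine `C[C:9](C)=[S+:2][O-:3]`, the carbon doubly bonded to S2; S2 carries the formal positive charge and bears O3, which carries the formal negative charge. In the alkyne `C[C:4]#[C:8]c1ccc(F)cc1`, the triple bond C4-C8 has a methyl group on C4 and a phenyl ring on C8, and that ring bears fluorine para to C8. The step as drawn is `C[C:9](C)=[S+:2][O-:3].C[C:4]#[C:8]c1ccc(F)cc1>>C[C:9]1(C)[S:2][O:3][C:8](c2ccc(F)cc2)=[C:4]1C`. As drawn, from left to right, this step is a 1,3-dipolar cycloaddition of a sulfine (a thiocarbonyl oxide) to an alkyne.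

The product `C[C:9]1(C)[S:2][O:3][C:8](c2ccc(F)cc2)=[C:4]1C` is one neutral molecule with a ring of five atoms, in the sequence C9, S2, O3, C8, C4. Two bonds form: C9-C4 joins the carbon with the two methyl groups to the methyl-bearing alkyne carbon, and O3-C8 joins the oxygen to the carbon that bears the aromatic ring. No bond is gone on the product side. C9-S2 drops to a single bond, and C4-C8 drops to a double bond. The formal charges of the sulfine are absent from the product, where S2 is a neutral sulfur with single bonds to C9 and O3. O3 has single bonds to S2 and C8, and C9 has four single bonds.

Only the level of the energy changes: the geometries are those of B3LYP-D3(BJ)/def2-SVP; the comparison is of electronic energies in the gas phase; by reaction energy is meant the difference between the separate, relaxed molecules of the two sides. The reaction energy of this step is -54.5 kcal/mol at B3LYP-D3(BJ)/def2-SVP, -45.0 kcal/mol at ωB97M-V/def2-TZVP; the shift is +9.5 kcal/mol. For this class (679 counted steps), the shift has a median of +11.6 kcal/mol, eight of ten from +9.0 kcal/mol to +13.7 kcal/mol; this step is among those counted and lies inside that span. As to a further step of the class, add 11.6 kcal/mol to the value at B3LYP-D3(BJ)/def2-SVP, and the result estimates its reaction energy at ωB97M-V/def2-TZVP, with a margin of 2.6 kcal/mol, that span's farthest reach from its median; that margin is on the change of level alone. On this step: -54.5 kcal/mol plus 11.6 kcal/mol gives -42.9 kcal/mol, where ωB97M-V/def2-TZVP gives -45.0 kcal/mol; 2.1 kcal/mol apart, inside the margin.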